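How do I read these two computed steps: which bonds change in each one, what molecule does each give, and how high is each barrier?

Let us begin with the first structure as it is drawn, `C=C(N)O/C(O)=C\C`, or with labels on the atoms that matter, `C/[CH:3]=[C:9](/O)[O:2][C:5](N)=[CH2:4]`. It is an open chain with an oxygen, O2, in the middle. O2 is singly bonded to two carbons, C9 and C5. C9 bears a hydroxyl group and is double bonded to C3, and C3 carries a hydrogen and a methyl group. C5 bears an amino group and is double bonded to C4, a methylene carbon with nothing else on it. The drawing thus shows two carbon-carbon double bonds, each attached to the bridging oxygen by one of its carbons.

The labels are carried from one step into the next, so that an atom has one label throughout. Where a molecule has several like atoms, which of them gets the label is our convention, no finding. From the first structure to the last, by the labels: C3-C5 and C4-C9 are there at the end and were not at the start; C5-O2 and C9-C3 were there at the start and are not at the end.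

Which of these changes belongs to which step? What does the molecule between the two steps look like? How far has each bond come at its saddle point, and how high does that saddle point stand?

Take the first step by itself. In step 1 C3-C5 forms and C5-O2 breaks. Look at how these atoms are joined in the reactant: C5 is bonded to O2, O2 to C9, and C9 is double bonded to C3. At the saddle point the reacting atoms, C5, O2, C9 and C3, form a ring of four atoms. The product is `C=C(N)C(C)C(=O)O`, with labels `C[CH:3]([C:9](O)=[O:2])[C:5](N)=[CH2:4]`. Read it against the reactant. C5 is bonded to C3 and has no bond to O2. C3-C9 drops to a single bond, and C9-O2 rises to a double bond. O2 is the carbonyl oxygen of a carboxylic acid group whose carbon is C9, the hydroxyl group on C9 being its other oxygen. C3 has four single bonds: to its methyl group, to its hydrogen, to C9 and to C5. C5 bears its amino group and its double bond to C4, as in the reactant. No ring has opened or closed between the two drawings; both are open chains.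

What does the picture at the saddle point show for the two bonds that form and break? The optimised structure has 2.26 Å for C5-O2 and 2.58 Å for C3-C5 at the saddle point of step 1. A word on the next numbers: the bond orders are of Wiberg's kind, in the IAO basis and the charges are IAO charges, at B3LYP-D3(BJ)/def2-SVP on the data set's geometries. For these two bonds the calculation finds a bond order of 0.16 for C5-O2 at the saddle point of step 1 and a bond order of 0.12 for C3-C5. The other two sides of the four-atom ring come with a bond order of 1.38 for C3-C9 and a bond order of 1.34 for C9-O2.

Now the energies. A barrier counts from the molecule before its step, optimised on its own, and stands, like every energy here, at B3LYP-D3/TZVP in the gas phase; all are electronic energies, without zero-point or thermal corrections. The RGD1 data set reports no path followed from any of these saddle points at a DFT level: it tied each to its reaction by a trained classifier; the energies, at B3LYP-D3/TZVP, are the set's; the bond orders and charges, at B3LYP-D3(BJ)/def2-SVP on its geometries, are ours. The data set lists steps 1 and 2 in the opposite direction: there the side told here as the reactant is listed as the product, and the barrier told here is counted from the data set's own energies of the saddle point and of that side. How high is the saddle point of this step? This step has a barrier of 50.7 kcal/mol for step 1. It comes with a reaction energy of -35.7 kcal/mol for step 1, and the way back has a reverse barrier of 86.4 kcal/mol for step 1.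

Now the second step, whose reactant is the molecule just described. In step 2 C4-C9 forms and C9-C3 breaks. By its label, C9 is the carbon of the carboxylic acid group. In the reactant it is bonded to C3, and C3 is bonded to C5, which is double bonded to C4. At the saddle point the reacting atoms, C9, C3, C5 and C4, form a ring of four atoms. The product is `C/C=C(\N)CC(=O)O`, with labels `C/[CH:3]=[C:5](\N)[CH2:4][C:9](O)=[O:2]`. Read it against this step's reactant. C9, with its two oxygens, is bonded to C4 and has no bond to C3. C4-C5 drops to a single bond, and C5-C3 rises to a double bond. C4 is a methylene group between C5 and C9. C3 bears its hydrogen and its methyl group and is double bonded to C5, and C5 bears the amino group. The carboxylic acid group itself is drawn alike on both sides of this step, and both sides are open chains.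

How far apart are the atoms of the two changing bonds here? The optimised saddle point shows 1.73 Å for C9-C3 and 1.73 Å for C4-C9 at the saddle point of step 2. In bond orders it has a bond order of 0.66 for C9-C3 and a bond order of 0.67 for C4-C9. The two carbon-carbon bonds that change order as drawn come with a bond order of 1.10 for C4-C5 and a bond order of 1.08 for C5-C3. In energy this step has a barrier of 61.5 kcal/mol for step 2. It comes with a reaction energy of -0.8 kcal/mol for step 2, and the way back has a reverse barrier of 62.3 kcal/mol for step 2.

With the last structure reached, the energies can be laid on one scale. The data set computed each step by itself, as a separate entry. Laying them end to end is our doing: one entry's product is the next entry's reactant, and its energies in the two entries agree within 0.05 kcal/mol. Nothing in the numbers says that a molecule would take this road. That scale has the product of step 1 lying 35.7 kcal/mol below the starting molecule. On the barriers: the largest barrier, 61.5 kcal/mol, is step 2's, and no rise to a later saddle point is larger: judged by electronic energy, step 2 is the slowest step of this chain. The slowest step of this chain is not its highest point: step 2 has the largest barrier, and the highest point is the saddle point of step 1. On the second saddle point: step 2's barrier, 61.5 kcal/mol, is counted from the product of step 1, which lies 35.7 kcal/mol below the starting molecule: so the saddle point of step 2 lies 25.8 kcal/mol above the starting molecule. On the top of the chain: no point of this chain lies higher than the saddle point of step 1, 50.7 kcal/mol above the starting molecule. On the last structure: the end of this chain lies 36.5 kcal/mol below the starting molecule.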